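The bond to be made in `C/[C:4](=[N:9]\C1CC1)[N-:3][N+:2]#[C:1]c1cccc(F)c1>>C[c:4]1[n:9](C2CC2)[c:1](-c2cccc(F)c2)[n:2][n:3]1` is C1-N9, and the drawing shows none that breaks outright. Other bonds change their drawn order along the way: C1-N2 goes from a triple bond to a double bond, C4-N9 drops to a single bond, and N3-C4 rises to a double bond. As drawn, from left to right, this step is a ring closure of an N-imidoyl nitrile imine to a 4H-1,2,4-triazole.

Read the reactant along its chain. C1 carries the fluorophenyl group and is triply bonded to N2, which bears the formal positive charge. N3 bears the formal negative charge and is joined to C4. C4 carries the methyl group and is double bonded to N9, and N9 carries the cyclopropyl group. The two ends of this chain, C1 and N9, are the atoms that meet. The product is drawn with a five-membered ring that holds three nitrogens and two carbons, and it bears neither formal charge.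

How high is the barrier to this closure? The saddle point and the minima on both sides were optimised at B3LYP-D3(BJ)/def2-SVP, and every other level here is a single point on those geometries. The setting, unless another is named: electronic energy, B3LYP-D3(BJ)/def2-SVP, the gas phase, with a barrier measured from the reactant at its lowest located minimum. The climb to the saddle point comes out as a 4.9 kcal/mol barrier above the reactant at its lowest located minimum, in electronic energy at B3LYP-D3(BJ)/def2-SVP in the gas phase. Between the two ends of the step, the calculation finds a reaction energy of -53.5 kcal/mol between the reactant and the product, each at its lowest located minimum, in electronic energy at B3LYP-D3(BJ)/def2-SVP in the gas phase.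

What becomes of these numbers with the functional kept and the basis set changed? The step then has a 5.0 kcal/mol barrier above the reactant at its lowest located minimum, in electronic energy at B3LYP-D3(BJ)/def2-TZVP//B3LYP-D3(BJ)/def2-SVP in the gas phase. Its two ends are separated by a reaction energy of -52.1 kcal/mol between the reactant and the product, each at its lowest located minimum, in electronic energy at B3LYP-D3(BJ)/def2-TZVP//B3LYP-D3(BJ)/def2-SVP in the gas phase. With B3LYP-D3(BJ)/def2-SVP as the reference, B3LYP-D3(BJ)/def2-TZVP//B3LYP-D3(BJ)/def2-SVP moves the barrier, counted from the reactant at its lowest located minimum, by no more than 0.1 kcal/mol, in electronic energy in the gas phase: the two values count as about the same.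

And with another functional on that basis set? Here the closure has a 5.1 kcal/mol barrier above the reactant at its lowest located minimum, in electronic energy at PBE0-D3(BJ)/def2-TZVP//B3LYP-D3(BJ)/def2-SVP in the gas phase. For the whole step, the computed value is a reaction energy of -58.3 kcal/mol between the reactant and the product, each at its lowest located minimum, in electronic energy at PBE0-D3(BJ)/def2-TZVP//B3LYP-D3(BJ)/def2-SVP in the gas phase. With B3LYP-D3(BJ)/def2-SVP as the reference, PBE0-D3(BJ)/def2-TZVP//B3LYP-D3(BJ)/def2-SVP moves the barrier, counted from the reactant at its lowest located minimum, by no more than 0.2 kcal/mol, in electronic energy in the gas phase: the two values count as about the same.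

What remains is a third functional, on the basis set of the geometries. The closure there has a 5.1 kcal/mol barrier above the reactant at its lowest located minimum, in electronic energy at ωB97X-D/def2-SVP//B3LYP-D3(BJ)/def2-SVP in the gas phase. The two ends of the step stand apart by a reaction energy of -62.4 kcal/mol between the reactant and the product, each at its lowest located minimum, in electronic energy at ωB97X-D/def2-SVP//B3LYP-D3(BJ)/def2-SVP in the gas phase. With B3LYP-D3(BJ)/def2-SVP as the reference, ωB97X-D/def2-SVP//B3LYP-D3(BJ)/def2-SVP moves the barrier, counted from the reactant at its lowest located minimum, by no more than 0.2 kcal/mol, in electronic energy in the gas phase: the two values count as about the same.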